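Which bonds have to be made and broken here, and between which labelled atoms? Read them off the step as drawn: `C[N-:5][N+:7]#[C:8]C(F)(F)F.CS(=O)(=O)[C:6](C)=[CH2:9]>>CS(=O)(=O)[C@@:6]1(C)[N:5](C)[N:7]=[C:8](C(F)(F)F)[CH2:9]1`. As drawn, from left to right, this step is a 1,3-dipolar cycloaddition of a nitrile imine to an alkene.

Take the left side. One molecule, `C[N-:5][N+:7]#[C:8]C(F)(F)F`, is the nitrile imine, and you can see a chain of N5, N7 and C8 in it. N5 bears a methyl group and the formal negative charge, N7 bears the formal positive charge, and C8, triply bonded to N7, bears a trifluoromethyl group. Its partner, `CS(=O)(=O)[C:6](C)=[CH2:9]`, is the alkene. The double bond there joins C6 to C9, a methylene end, and C6 also bears a methyl group and a methylsulfonyl group.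

What must be made? Two bonds form: C8-C9 joins one end of the chain to the methylene end of the alkene, and N5-C6 joins the other end of the chain to the alkene carbon that bears the two groups. What is gone? None of the bonds drawn on the left breaks outright. C9-C6 drops to a single bond, and C8-N7, triple on the left, stands as a double bond on the right.

On the right you have one molecule, `CS(=O)(=O)[C@@:6]1(C)[N:5](C)[N:7]=[C:8](C(F)(F)F)[CH2:9]1`, with a ring of five atoms: N5, N7, C8, C9 and C6. Both formal charges are gone there. C6 now has four different partners, and the drawing gives this stereocentre one configuration.

The geometries come from B3LYP-D3(BJ)/def2-SVP and stay the same at both levels; a reaction energy is the difference between the separate, relaxed molecules of the two sides; the comparison is of electronic energies in the gas phase. This step's reaction energy reads -76.7 kcal/mol at B3LYP-D3(BJ)/def2-SVP and -64.1 kcal/mol at B3LYP-D3(BJ)/def2-TZVP; that is a shift of +12.6 kcal/mol. Within the class, over 323 counted steps, the median shift is +6.8 kcal/mol and eight of ten fall between +5.8 kcal/mol and +9.1 kcal/mol; among those counted, this step lies over that span. As to a further step of the class, add 6.8 kcal/mol to its reaction energy at B3LYP-D3(BJ)/def2-SVP to estimate the one at B3LYP-D3(BJ)/def2-TZVP; 2.3 kcal/mol is the margin (how far that span reaches from its median); it is the shift's spread that the margin measures: how near either level comes to the true value is another matter. Worked on this step, -76.7 kcal/mol plus 6.8 kcal/mol makes -69.9 kcal/mol, where B3LYP-D3(BJ)/def2-TZVP gives -64.1 kcal/mol, 5.8 kcal/mol away, outside the margin. On the same geometries the more reliable ωB97M-V/def2-TZVP gives this step a reaction energy of -75.6 kcal/mol.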